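`CC(C)(C)/[CH:9]=[CH:6]/[CH+]/[CH:2]=[CH:8]/F`

Watch three bonds in this step, C9-C8, C9-C6 and C2-C8: `CC(C)(C)/[CH:9]=[CH:6]/[CH+]/[CH:2]=[CH:8]/F>>CC(C)(C)[C@@H:9]1[CH+:6]C=[CH:2][C@H:8]1F`. C9-C8 forms. C9-C6 drops to a single bond, and C2-C8 drops to a single bond too; besides these three, the bond from C2 to the central carbon of the chain rises to a double bond. What else can you read off the drawing? C9 carries the tert-butyl group, C8 carries the fluorine, and the positive charge is drawn on the central carbon of the chain on the left and on C6 on the right. The product holds a five-membered ring. The step drawn here, read from left to right, is a 4 pi electrocyclic ring closure of a pentadienyl cation.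

Now you want to know how high this step is, and you will meet several numbers for one and the same saddle point. Which of them is "the barrier"? Which kind of energy do you quote, and from which point do you count? Let us settle the convention: the level is ωB97M-V/def2-TZVP//B3LYP-D3(BJ)/def2-SVP in the gas phase and the energies are given in electronic energy, unless something else is named; a barrier is counted from the reactant at its lowest located minimum. Start there, and the calculation finds a 13.8 kcal/mol barrier in electronic energy above the reactant at its lowest located minimum at ωB97M-V/def2-TZVP//B3LYP-D3(BJ)/def2-SVP in the gas phase.

What happens when the vibrations come in? With the zero-point energy you have a 13.1 kcal/mol barrier in electronic energy with zero-point energy above the reactant at its lowest located minimum at ωB97M-V/def2-TZVP//B3LYP-D3(BJ)/def2-SVP in the gas phase. Go on to the enthalpy, and the step shows a 12.3 kcal/mol barrier in enthalpy above the reactant at its lowest located minimum at ωB97M-V/def2-TZVP//B3LYP-D3(BJ)/def2-SVP in the gas phase.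

The free energy of activation is the difference in free energy between the saddle point and the starting minimum, the quantity that sets the rate of the step. Here the step comes to a 14.7 kcal/mol barrier in free energy (harmonic, 1 atm) above the reactant at its lowest located minimum at ωB97M-V/def2-TZVP//B3LYP-D3(BJ)/def2-SVP in the gas phase. Going from electronic energy to free energy (harmonic, 1 atm) at B3LYP-D3(BJ)/def2-SVP in the gas phase moves the barrier, counted from the reactant at its lowest located minimum, by 0.9 kcal/mol, which counts as about the same. What about the treatment of the low modes? Take them after Grimme and you have a 14.3 kcal/mol barrier in free energy (low modes after Grimme, 1 atm) above the reactant at its lowest located minimum at ωB97M-V/def2-TZVP//B3LYP-D3(BJ)/def2-SVP in the gas phase. And the standard state? Switch it, and the harmonic treatment gives a 14.7 kcal/mol barrier in free energy (harmonic, 1 M) above the reactant at its lowest located minimum at ωB97M-V/def2-TZVP//B3LYP-D3(BJ)/def2-SVP in the gas phase. The Grimme treatment then gives a 14.3 kcal/mol barrier in free energy (low modes after Grimme, 1 M) above the reactant at its lowest located minimum at ωB97M-V/def2-TZVP//B3LYP-D3(BJ)/def2-SVP in the gas phase.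

Now the starting point. Where does the count begin? Every barrier so far uses the zero named in the convention. The minimum at the reactant end of the path is a starting point of its own, and from it you count a 6.2 kcal/mol barrier in electronic energy above the minimum at the reactant end of the path at ωB97M-V/def2-TZVP//B3LYP-D3(BJ)/def2-SVP in the gas phase.

Where does the step lead? The path shows a reaction energy in electronic energy between the minima at the two ends of the path at B3LYP-D3(BJ)/def2-SVP in the gas phase that comes to -0.3 kcal/mol. The step ends on a reaction energy in electronic energy between the minima at the two ends of the path at ωB97M-V/def2-TZVP//B3LYP-D3(BJ)/def2-SVP in the gas phase that comes to -6.1 kcal/mol.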